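`C[C:4](CC1CCCC1)([CH3:9])[N+:3](=[O:2])[O-:5]`

The nitro group sits on C4, a carbon with no hydrogen of its own, and the methyl carbon C9 stands next to it, with H9 among its three hydrogens: `C[C:4](CC1CCCC1)([CH3:9])[N+:3](=[O:2])[O-:5]>>C[C:4](CC1CCCC1)=[CH2:9].[N:3](=[O:2])[OH:5]`. As drawn, from left to right, this step is a five-centre loss of nitrous acid from a nitroalkane. On the left stands one molecule, `C[C:4]([CH3:9])(CC1CCCC1)[N+:3](=[O:2])[O-:5]`, a nitroalkane in which a saturated five-membered carbon ring carries a side chain, with the nitro group on the branched carbon of that chain. On the right stand two molecules. One, `[CH2:9]=[C:4](C)CC1CCCC1`, is an alkene with the carbon skeleton of the reactant and no nitrogen. The other, `[O:2]=[N:3][OH:5]`, is nitrous acid, made up of N3, O2, O5 and H9. One bond is new on the product side: H9-O5 forms. Two bonds are gone: H9-C9 breaks and C4-N3 breaks. C4-C9 rises to a double bond, with C9 as a methylene end bearing two hydrogens and C4 as the branched end. The hydrogen of the new bond stands on O5, the oxygen drawn with the formal negative charge in the reactant, where N3 is drawn with the formal positive charge. In nitrous acid, N3 and O5 are both drawn neutral, and O2 carries no hydrogen. Everything here is at B3LYP-D3(BJ)/def2-SVP in the gas phase, the geometries and harmonic frequencies too; both reaction energies are taken between the separate, relaxed molecules of the two sides, the reactant side's energy being taken off the product side's; the class is one in which one molecule becomes two; each species counts as an ideal gas at 1 atm, 298.15 K; what is called the entropy term is minus the temperature times the change of entropy: plus where entropy is lost, minus where it is gained. The correction of this step is -16.8 kcal/mol: its reaction energy is 28.7 kcal/mol in electronic energy and 11.9 kcal/mol in free energy. -13.6 kcal/mol is the entropy term by itself: splitting one molecule into two trades vibration for translation and rotation; the remaining -3.2 kcal/mol of the correction comes from zero-point energy and thermal enthalpy. For the 8,900 computed steps of whatever class in which one molecule becomes two, the largest with 27 non-hydrogen atoms, the corrections centre on a median of -15.2 kcal/mol, with four in five between -17.1 kcal/mol and -13.4 kcal/mol; for a similar step of a class not counted here the rule by the count of molecules says: take 15.2 kcal/mol off its electronic reaction energy; margin 1.9 kcal/mol. The margin is too narrow for some kinds of splitting, though, which take off about 18 kcal/mol. -16.6 kcal/mol is the median correction of 94 counted steps of this one class; four in five of them lie from -17.7 kcal/mol to -15.7 kcal/mol; this step lies inside that range. The class's own rule puts the reaction energy in free energy of a further step of the class at its electronic reaction energy less 16.6 kcal/mol, margin 1.1 kcal/mol, and at least four in five of the counted corrections lie that near the median; what the margin covers is the correction's spread, not the error of a reaction energy. The rule by the count of molecules, worked on this step, gives 13.5 kcal/mol where the calculation has 11.9 kcal/mol: 1.6 kcal/mol apart, inside that rule's margin of 1.9 kcal/mol. By the class's rule the estimate is 28.7 kcal/mol less 16.6 kcal/mol, or 12.1 kcal/mol: a gap of 0.2 kcal/mol to the computed 11.9 kcal/mol, inside that rule's margin of 1.1 kcal/mol; on this step the class's rule is the closer of the two.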